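`C[C:2](C)=[S+:5][O-:7].CC[C:9](C(=O)OC)=[CH2:4]>>CC[C@@:9]1(C(=O)OC)[C:2](C)(C)[S:5][O:7][CH2:4]1`

`C[C:2](C)=[S+:5][O-:7].COC(=O)[C:9](SC)=[CH2:4]>>COC(=O)[C@:9]1(SC)[C:2](C)(C)[S:5][O:7][CH2:4]1`

Read from left to right, both reactions drawn here are of one class: each is a 1,3-dipolar cycloaddition of a sulfine (a thiocarbonyl oxide) to an alkene.

The ethyl member and the methylthio member share one sulfine, in which C2 carries two methyl groups and a double bond to S5, and S5 carries O7; as drawn, S5 bears a formal positive charge and O7 a formal negative charge. The partner in each member is a methyl ester with a terminal double bond: C4 is the methylene end, and C9 is the inner alkene carbon, which holds the methoxycarbonyl group. In both members two bonds form, C2-C9 and O7-C4. C2-S5 and C9-C4 each drop to a single bond, and no bond is drawn as breaking. The one group that is changed stands on C9: an ethyl group in the ethyl member, a methylthio group in the methylthio member. It sits directly on an atom of the new C2-C9 bond, joined to C9 through carbon in the ethyl member and through sulfur in the methylthio member. Each product holds a five-membered ring of C2, S5, O7, C4 and C9, with sulfur bonded to oxygen and no formal charges. In that ring, C2 carries the two methyl groups, and C9 carries the methoxycarbonyl group and the changed group.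

The energies in both media rest on the geometries optimised in the gas phase; a barrier means, for both members, the height above the separated molecules; the numbers compared are electronic energies at B3LYP-D3(BJ)/def2-SVP; gaps of 1.0 kcal/mol or less are left uncalled.

The ethyl member's barrier stands at 8.3 kcal/mol and the methylthio member's at 5.6 kcal/mol in the gas phase; the gap is 2.7 kcal/mol, and the lower barrier is the methylthio member's.

In a conductor-like polarizable continuum model of acetonitrile the calculation gives 11.6 kcal/mol for the ethyl member and 9.4 kcal/mol for the methylthio member; the methylthio member's is the lower by 2.2 kcal/mol.

The ethyl member's barrier moves by +3.3 kcal/mol from the gas phase to the conductor-like model of acetonitrile, the methylthio member's by +3.8 kcal/mol; the gap, the methylthio member's barrier less the ethyl member's, goes from -2.7 kcal/mol to -2.2 kcal/mol: a move of 0.5 kcal/mol.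

With 436 pairs of 356 reactions of this class counted, a single barrier moves by a median of 2.2 kcal/mol, the gap of a pair by a median of 0.7 kcal/mol, signs left aside; eight of ten gaps stay within 1.1 kcal/mol; counted over the 297 pairs whose gap is called in the gas phase: the same order in the conductor-like model of acetonitrile in 252, the other order in none, too close to call in 45; this pair is among those counted.

Should a further pair of this class come up, the gap in the gas phase carries over to the conductor-like model of acetonitrile as it is, within 1.1 kcal/mol in eight cases of ten; a barrier by itself moves by 2.2 kcal/mol in the median, at least twice as far as a gap (0.7 kcal/mol); the 1.1 kcal/mol comes from the spread of the gaps' moves and says nothing of the error of the continuum model.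

This pair's own move of the gap, 0.5 kcal/mol, lies within the 1.1 kcal/mol that covers eight cases of ten; the methylthio member has the lower barrier in the gas phase and in the conductor-like model of acetonitrile alike: the order holds.

How often such an estimate holds was counted on some computed cases of the class; for further cases it may hold less often.

The def2-SVP basis is too small for the bonds of oxidised sulfur. With the geometries unchanged, a better level, ωB97M-V/def2-TZVP, gives gas-phase barriers of 20.3 kcal/mol for the ethyl member and 18.2 kcal/mol for the methylthio member.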